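The ring of `CCC[C:7]1=[C:3](OC)[CH2:8][N:4]=[N:1][CH2:9]1` carries a methoxy group on C3 and a propyl group on C7, the two carbons of its carbon-carbon double bond; the methylene carbons C8 and C9 link these carbons to N4 and N1. The step is drawn as `CCC[C:7]1=[C:3](OC)[CH2:8][N:4]=[N:1][CH2:9]1>>CCC[C:7]([C:3](OC)=[CH2:8])=[CH2:9].[N:4]#[N:1]`. C8-N4 and C9-N1 break, C8-C3 and C7-C9 rise to double bonds, C3-C7 drops to a single bond, and N1-N4 rises to a triple bond. The step drawn here, read from left to right, is a retro-Diels-Alder loss of dinitrogen from a 3,6-dihydropyridazine to a diene.

The forecaster reasoned that two carbon-nitrogen single bonds were being traded for a nitrogen-nitrogen triple bond and a conjugated diene. The reaction should therefore be exothermic. The forecaster pictured the two breaking bonds stretching synchronously with dinitrogen as the departing fragment. The methoxy group on C3 was thought to lower the barrier a little. The propyl group on C7 was thought to act as a spectator. The forecaster judged this monocyclic ring easier to open than bicyclic azo compounds with bridges to break.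

The level is ωB97M-V/def2-TZVP//B3LYP-D3(BJ)/def2-SVP in the gas phase and the energies are given in electronic energy, unless something else is named; a barrier is counted from the reactant at its lowest located minimum. The ring faces a 13.3 kcal/mol barrier in electronic energy above the reactant at its lowest located minimum at ωB97M-V/def2-TZVP//B3LYP-D3(BJ)/def2-SVP in the gas phase. The blind forecast of 31.0 kcal/mol for the barrier in electronic energy above the reactant at its lowest located minimum at ωB97M-V/def2-TZVP//B3LYP-D3(BJ)/def2-SVP in the gas phase lies 17.7 kcal/mol over the calculated value.

Vibrations enter next. Zero-point energy comes first, and the calculation arrives at an 11.9 kcal/mol barrier in electronic energy with zero-point energy above the reactant at its lowest located minimum at ωB97M-V/def2-TZVP//B3LYP-D3(BJ)/def2-SVP in the gas phase. Thermal terms come next. The enthalpy of activation is the heat taken up at constant pressure on the way from reactant to saddle point. For this ring opening the value is an 11.8 kcal/mol barrier in enthalpy above the reactant at its lowest located minimum at ωB97M-V/def2-TZVP//B3LYP-D3(BJ)/def2-SVP in the gas phase. The free energy of activation follows, at the start with all vibrations harmonic. Here the ring faces a 12.7 kcal/mol barrier in free energy (harmonic, 1 atm) above the reactant at its lowest located minimum at ωB97M-V/def2-TZVP//B3LYP-D3(BJ)/def2-SVP in the gas phase. Going from electronic energy to free energy (harmonic, 1 atm) at B3LYP-D3(BJ)/def2-SVP in the gas phase moves the barrier, counted from the reactant at its lowest located minimum, by 0.7 kcal/mol, which counts as about the same. The treatment of the low modes is the next variable. It leads to a 12.2 kcal/mol barrier in free energy (low modes after Grimme, 1 atm) above the reactant at its lowest located minimum at ωB97M-V/def2-TZVP//B3LYP-D3(BJ)/def2-SVP in the gas phase. The last variable is the standard state. Under the changed standard state the ring faces a 12.7 kcal/mol barrier in free energy (harmonic, 1 M) above the reactant at its lowest located minimum at ωB97M-V/def2-TZVP//B3LYP-D3(BJ)/def2-SVP in the gas phase and a 12.2 kcal/mol barrier in free energy (low modes after Grimme, 1 M) above the reactant at its lowest located minimum at ωB97M-V/def2-TZVP//B3LYP-D3(BJ)/def2-SVP in the gas phase.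

The count can also begin at the minimum that the path itself ends on. From there the calculation yields a 12.8 kcal/mol barrier in electronic energy above the minimum at the reactant end of the path at ωB97M-V/def2-TZVP//B3LYP-D3(BJ)/def2-SVP in the gas phase.

The step leads to the diene `C=C(CCC)C(=C)OC` and dinitrogen, `N#N`. The calculation assigns the step a reaction energy in electronic energy between the minima at the two ends of the path at ωB97M-V/def2-TZVP//B3LYP-D3(BJ)/def2-SVP in the gas phase that comes to -41.2 kcal/mol. Its counterpart is a reaction energy in electronic energy between the minima at the two ends of the path at B3LYP-D3(BJ)/def2-SVP in the gas phase that comes to -35.9 kcal/mol. The final figure is a reaction energy in electronic energy between the separate, relaxed molecules of the two sides at ωB97M-V/def2-TZVP//B3LYP-D3(BJ)/def2-SVP in the gas phase that comes to -39.6 kcal/mol. The blind forecast of -47.0 kcal/mol for the reaction energy in electronic energy between the separate, relaxed molecules of the two sides at ωB97M-V/def2-TZVP//B3LYP-D3(BJ)/def2-SVP in the gas phase lies 7.4 kcal/mol under the calculated value.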